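Start with the drawing and with what sits on each atom that will react: `COc1ccc([C:1]#[N+:7][CH2-:4])cc1.NC(=O)[CH:2]=[CH2:6]>>COc1ccc([C:1]2=[N:7][CH2:4][CH2:6][C@@H:2]2C(N)=O)cc1`.

As drawn, from left to right, this step is a 1,3-dipolar cycloaddition of a nitrile ylide to an alkene.

On the left stand two molecules. In the ylide, C1 carries a benzene ring with a methoxy group in the para position, and that aryl group is its one substituent. C1 is tied by a triple bond to N7, which bears a formal plus charge. C4 is a methylene end with a formal minus charge, carrying two hydrogens. The second molecule is acrylamide. Its C2 carries a primary amide group and one hydrogen, and C6 is the unsubstituted methylene end of the double bond C2-C6.

On the right stands one molecule, and no atom has left. Two bonds form. C1-C2 joins the aryl-bearing carbon of the ylide to the amide-bearing carbon of the alkene, and C4-C6 joins the two methylene ends. C2-C6 drops to a single bond. The triple bond at N7 appears on the product side as a carbon-nitrogen double bond, and the drawing no longer shows a formal charge on N7 or C4.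

The product is a five-membered ring of four carbons and one nitrogen, a cyclic imine. The aryl group and the amide group now stand on neighbouring ring atoms, C1 and C2. C2 is a stereocentre, drawn with one defined configuration.

Each reaction energy is the difference between the separate, relaxed molecules of the two sides: what the product side has, less what the reactant side has; throughout this class two molecules become one; geometries, harmonic frequencies and energies are all computed at B3LYP-D3(BJ)/def2-SVP in the gas phase. The electronic reaction energy of this step, -72.5 kcal/mol, becomes -66.4 kcal/mol with zero-point energy: the correction amounts to +6.1 kcal/mol. Zero-point energy is what vibrations hold even at absolute zero; where two molecules join, part of their translation and rotation turns into new vibrations, which add to the product side's zero-point energy. Across all classes, over 22,029 computed steps in which two molecules become one (none larger than 28 non-hydrogen atoms), +4.5 kcal/mol is the median correction, and from +3.4 kcal/mol to +5.6 kcal/mol lie four in five; where no class is known, add 4.5 kcal/mol to the electronic reaction energy and keep a margin of 1.1 kcal/mol. That margin comes from the classes counted, most of them cycloadditions, and holds less often outside them. Among 262 counted steps of this class the median correction is +6.1 kcal/mol; +5.6 kcal/mol to +6.6 kcal/mol holds four in five; this step lies inside that range. The reaction energy with zero-point energy of a further step of this class is estimated by its electronic reaction energy plus 6.1 kcal/mol, the margin being 0.5 kcal/mol, as far as that range reaches from the median; what the margin covers is the correction's spread, not the error of a reaction energy. For this step the count of molecules alone leads to -68.0 kcal/mol, the calculation to -66.4 kcal/mol: a gap of 1.6 kcal/mol, outside the count's margin of 1.1 kcal/mol. The class's rule on this step: -72.5 kcal/mol plus 6.1 kcal/mol gives -66.4 kcal/mol, which is the computed value to the tenth; here the class's rule comes nearer.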